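The ring of atoms in which the bonds change has five members at the saddle point of `C/[N:2]=[N+:7](\C)[N-:5]C(=O)C(F)(F)F.c1coc([C:6]#[CH:8])c1>>C[N:2]1[N:7](C)[N:5](C(=O)C(F)(F)F)[C:6](c2ccco2)=[CH:8]1`: N2, N7, N5, C6 and C8. The step drawn here, read from left to right, is a 1,3-dipolar cycloaddition of an azimine to an alkyne. In the azimine, N2 and N7 each carry a methyl group, N7 bears the formal positive charge, and N5 bears the formal negative charge and the trifluoroacetyl group. In the alkyne, C6 carries the furan ring and C8 carries hydrogen. Two bonds form, N2-C8 and N5-C6. N2-N7 drops to a single bond, and the triple bond C8-C6 ends as the double bond of the new ring. The saddle point and the minima on both sides were optimised at B3LYP-D3(BJ)/def2-SVP; every other level is a single point on those structures. How high is the barrier at each level, what reaction energy belongs to each, and how far does each barrier lie from the one at the geometry's own level?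

The setting, unless another is named: electronic energy, B3LYP-D3(BJ)/def2-SVP, the gas phase, with a barrier measured from the separated molecules. For this step the geometry's own level returns a barrier of 5.0 kcal/mol at B3LYP-D3(BJ)/def2-SVP in the gas phase, in electronic energy, above the separated molecules. A single point with no dispersion correction and a different basis set gives a barrier of 13.0 kcal/mol at B3LYP/6-31G(d)//B3LYP-D3(BJ)/def2-SVP in the gas phase, in electronic energy, above the separated molecules. Two further single points share one functional and differ in basis set. The first of them gives a barrier of 12.1 kcal/mol at ωB97X-D/6-311+G(d,p)//B3LYP-D3(BJ)/def2-SVP in the gas phase, in electronic energy, above the separated molecules. The second gives a barrier of 14.5 kcal/mol at ωB97X-D/def2-TZVP//B3LYP-D3(BJ)/def2-SVP in the gas phase, in electronic energy, above the separated molecules.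

The same four levels also describe the whole step, from the separate molecules to the ring product. The geometry's own level returns a -65.7 kcal/mol reaction energy at B3LYP-D3(BJ)/def2-SVP in the gas phase, in electronic energy, between the separate, relaxed molecules of the two sides. The next single point gives a -55.5 kcal/mol reaction energy at B3LYP/6-31G(d)//B3LYP-D3(BJ)/def2-SVP in the gas phase, in electronic energy, between the separate, relaxed molecules of the two sides. The pair with the shared functional gives a -62.4 kcal/mol reaction energy at ωB97X-D/6-311+G(d,p)//B3LYP-D3(BJ)/def2-SVP in the gas phase, in electronic energy, between the separate, relaxed molecules of the two sides and a -60.3 kcal/mol reaction energy at ωB97X-D/def2-TZVP//B3LYP-D3(BJ)/def2-SVP in the gas phase, in electronic energy, between the separate, relaxed molecules of the two sides.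

The barriers can now be set against the geometry's own level, in the same order. From B3LYP-D3(BJ)/def2-SVP to B3LYP/6-31G(d)//B3LYP-D3(BJ)/def2-SVP the barrier, counted from the separated molecules, rises by 8.0 kcal/mol; both barriers are in electronic energy in the gas phase. Next, from B3LYP-D3(BJ)/def2-SVP to ωB97X-D/6-311+G(d,p)//B3LYP-D3(BJ)/def2-SVP the barrier, counted from the separated molecules, rises by 7.1 kcal/mol; both barriers are in electronic energy in the gas phase. Finally, from B3LYP-D3(BJ)/def2-SVP to ωB97X-D/def2-TZVP//B3LYP-D3(BJ)/def2-SVP the barrier, counted from the separated molecules, rises by 9.5 kcal/mol; both barriers are in electronic energy in the gas phase.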